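Which bonds have to be made and broken in `C[C:3](=[NH2+])[N:1]([NH-:4])[CH3:2]>>[H]/[N:4]=[N:1]\[C:3](C)(N)[CH3:2]`? C3-C2 forms and C2-N1 breaks. The methyl group on N1 ends up on C3, and N1-N4 rises to a double bond. The drawn reactant carries a positive charge on the nitrogen doubly bonded to C3 and a negative charge on N4. The drawn product is neutral: C3 bears an amino group and two methyl groups, and N4 keeps its hydrogen.

Where on the energy surface was this step located? The saddle point and the minima on both sides were optimised at B3LYP-D3(BJ)/def2-SVP, and each other level in this text is a single point on those geometries. At the saddle point, three of the four labelled atoms form a ring, and a bond that changes lies outside it.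

That leaves the open questions. How high is the barrier to this methyl shift at the level of the geometry? And how far does that number differ at the two other levels?

Take the geometry's own level to begin with. Energies are given in electronic energy at B3LYP-D3(BJ)/def2-SVP in the gas phase, unless something else is named, and a barrier is counted from the minimum at the reactant end of the path. For the shift of the methyl group, the calculation gives a barrier in electronic energy above the minimum at the reactant end of the path at B3LYP-D3(BJ)/def2-SVP in the gas phase that comes to 49.1 kcal/mol. The step as a whole comes with a -15.9 kcal/mol reaction energy in electronic energy between the minima at the two ends of the path at B3LYP-D3(BJ)/def2-SVP in the gas phase.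

What do the single points at M06-2X/def2-TZVP give? The saddle point and its two minima yield a barrier in electronic energy above the minimum at the reactant end of the path at M06-2X/def2-TZVP//B3LYP-D3(BJ)/def2-SVP in the gas phase that comes to 51.0 kcal/mol. For the whole step, this calculation has a -17.4 kcal/mol reaction energy in electronic energy between the minima at the two ends of the path at M06-2X/def2-TZVP//B3LYP-D3(BJ)/def2-SVP in the gas phase. In electronic energy in the gas phase, the change from B3LYP-D3(BJ)/def2-SVP to M06-2X/def2-TZVP//B3LYP-D3(BJ)/def2-SVP raises the barrier, counted from the minimum at the reactant end of the path, by 1.9 kcal/mol.

And the single points at ωB97M-V/def2-TZVP? Here the methyl shift has a barrier in electronic energy above the minimum at the reactant end of the path at ωB97M-V/def2-TZVP//B3LYP-D3(BJ)/def2-SVP in the gas phase that comes to 50.4 kcal/mol. The whole step comes with a -20.1 kcal/mol reaction energy in electronic energy between the minima at the two ends of the path at ωB97M-V/def2-TZVP//B3LYP-D3(BJ)/def2-SVP in the gas phase. In electronic energy in the gas phase, the change from B3LYP-D3(BJ)/def2-SVP to ωB97M-V/def2-TZVP//B3LYP-D3(BJ)/def2-SVP raises the barrier, counted from the minimum at the reactant end of the path, by 1.3 kcal/mol.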